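In `[H]/[N:5]=[C:1](/[C:7](N)=[N:9]/N)[NH:2]C>>C[NH:2][N:9](N)[C:7](N)=[C:1]=[NH:5]`, the bond to be made is N2-N9 and the bond to be broken is N2-C1. The class of this step gathers steps that start from one molecule, drawn from a public data set and recomputed alike, in each of which, as here, a nitrogen-nitrogen bond forms, a carbon-nitrogen bond breaks, a carbon-carbon single bond becomes a double bond and a carbon-nitrogen double bond becomes a single bond. The class takes in which changing bonds share an atom and leaves out all else in a structure; in size the members go up to 9 non-hydrogen atoms. The reactant is an open chain, and its backbone runs N2, C1, C7, N9, with C1 and C7 joined by a single bond. C1 carries N2 and a double bond to N5, and N5 bears one hydrogen. N2 bears one hydrogen and a methyl group. C7 carries an amino group and a double bond to N9, and N9 bears an amino group of its own. In the step, N2, with its methyl group and its hydrogen, comes off C1 and goes onto N9. C7-C1 rises to a double bond, and C7-N9 drops to a single bond. The product is new in two places. C1 now bears only C7 and N5, with a double bond to each, and stands at the centre of a ketenimine. N9 now has three single-bonded neighbours, N2, C7 and its amino nitrogen, and these make a chain of three nitrogens. At the saddle point, four of the five labelled atoms form a ring and the other labelled atom lies outside it. Electronic energies in the gas phase, barriers from the minimum at the reactant end of the path; both levels on geometries from B3LYP-D3(BJ)/def2-SVP. From M06-2X/def2-TZVP to ωB97M-V/def2-TZVP this step's barrier goes from 97.6 kcal/mol to 96.1 kcal/mol: by -1.5 kcal/mol. Of its class 67 steps are computed alike: for them that move has a median of -1.4 kcal/mol, and eight of ten lie between -2.2 kcal/mol and -0.8 kcal/mol: this step lies inside that span. For a next step computed alike expect the barrier at ωB97M-V/def2-TZVP within 0.8 kcal/mol of its barrier at M06-2X/def2-TZVP plus the class's median: it held in eight of ten or more of these steps. Taken as it is, this step's barrier at M06-2X/def2-TZVP misses the one at ωB97M-V/def2-TZVP by 1.5 kcal/mol; the sum with the median, 96.2 kcal/mol, is 0.1 kcal/mol off, within the allowance. The 67 steps counted include this step.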